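`O=[C:1]([N:5]=[N+:2]=[N-:9])[C:4]1(c2cccc(Cl)c2)CC1>>[N:9]#[N:2].O=[C:1]=[N:5][C:4]1(c2cccc(Cl)c2)CC1`

`COC[C:4]1([C:1](=O)[N:5]=[N+:2]=[N-:9])CC1>>COC[C:4]1([N:5]=[C:1]=O)CC1.[N:2]#[N:9]`

The pair shown is made of two reactions of a single class: each time, from left to right as drawn, a Curtius rearrangement.

One group is all that separates the two structures: on C4, the 3-chlorophenyl member carries a 3-chlorophenyl group where the methoxymethyl member carries a methoxymethyl group. Left-hand side of each reaction: one molecule, an acyl azide. C4 is a cyclopropane ring carbon bonded to the carbonyl carbon C1, and C1 bears the azide chain N5, N2, N9. Right-hand side of each: two molecules. One is an isocyanate, with N5 on the ring carbon C4 and C1 between N5 and its oxygen. The other is a nitrogen molecule made of N2 and N9. The bond changes are identical in the two members, so I only need to note them once. C4-N5 forms. C4-C1 breaks. N5-N2 breaks. C1-N5, single on the left, rises to a double bond. N2-N9, double on the left, rises to a triple bond. On both sides the changed group sits directly on C4, an atom whose bonds change. Its attaching atom is a phenyl ring carbon in the 3-chlorophenyl member and a methylene carbon in the methoxymethyl member. Further off are the chlorine, at the meta position of the phenyl ring, and the methoxy oxygen, bonded to that methylene carbon.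

Both reaction energies are defined alike: the difference between the separate, relaxed molecules of the two sides, with the left-hand side subtracted; what is compared throughout is the electronic reaction energy in the gas phase; two reaction energies within 1.0 kcal/mol of each other are too close to call; otherwise the more negative one is named as the lower; the four numbers rest on the structures optimised at B3LYP-D3(BJ)/def2-SVP.

The 3-chlorophenyl member's reaction energy at M06-2X/def2-TZVP amounts to -49.2 kcal/mol, the methoxymethyl member's to -50.2 kcal/mol: a difference of 1.0 kcal/mol, too close to call.

At ωB97M-V/def2-TZVP the reaction energy of the 3-chlorophenyl member is -50.0 kcal/mol and that of the methoxymethyl member -51.2 kcal/mol, so that the methoxymethyl member lies 1.2 kcal/mol lower.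

Run the methoxymethyl member's reaction forwards and the 3-chlorophenyl member's backwards, on paper: the energy of that exchange is the methoxymethyl member's reaction energy less the 3-chlorophenyl member's.

The step from M06-2X/def2-TZVP to ωB97M-V/def2-TZVP changes the reaction energy of the 3-chlorophenyl member by -0.8 kcal/mol and that of the methoxymethyl member by -1.0 kcal/mol; that takes the difference from -1.0 kcal/mol to -1.2 kcal/mol: a change of 0.2 kcal/mol.

The count for this class covers 297 pairs built from 203 reactions: the median shift of a reaction energy is 0.2 kcal/mol in size, the median change of a difference 0.1 kcal/mol; eight in ten differences change by 0.3 kcal/mol or less; a lower member is named at M06-2X/def2-TZVP in 143 pairs; at ωB97M-V/def2-TZVP that member stays lower in 138, gives way in none, and the call is too close in 5; this pair is one of the pairs counted for the class.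

Given a further pair from this class, the difference at M06-2X/def2-TZVP is kept as the estimate at ωB97M-V/def2-TZVP, with 0.3 kcal/mol either way covering eight cases out of ten; in 138 of the 143 ranked pairs the lower member stays the same; for a single reaction energy the median shift is 0.2 kcal/mol: at least twice a difference's 0.1 kcal/mol; what is measured is the change of level, not the error of either level.

For this pair the rule is off by 0.2 kcal/mol, a miss within the 0.3 kcal/mol that covers eight pairs in ten; the call is too close at M06-2X/def2-TZVP; at ωB97M-V/def2-TZVP the lower reaction energy belongs to the methoxymethyl member.

How often such an estimate holds was counted on some computed cases of the class; for further cases it may hold less often.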